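The groups on the reacting atoms can be read directly from `COC(=O)C[c:8]1[n:10][n:7][cH:3][n:9][n:5]1.C[C:6]#[CH:11]>>COC(=O)C[C@:8]12[N:10]=[N:7][C@H:3]([N:9]=[N:5]1)[CH:11]=[C:6]2C`. The six-membered ring of the first reactant holds two carbons and four nitrogens, and its carbons, C8 and C3, are separated by two nitrogens along either path around the ring. C8 carries a methylene group bearing a methyl ester, while C3 carries a hydrogen. In the three-carbon partner, C6 carries a methyl group and C11 carries a hydrogen. As drawn, the substituted ring carbon C8 bonds to the methyl-bearing C6, and the ring carbon C3 bonds to C11.

As drawn, from left to right, this step is a Diels-Alder reaction of an azine with an alkyne.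

Two bonds form, C8-C6 and C3-C11. C8-N5, C8-N10, N7-C3 and N9-C3 drop to single bonds, while N5-N9 and N10-N7 rise to double bonds. C6-C11 is a triple bond in the reactant and a double bond in the product. In the drawn product, C8 and C3 are joined by three bridges of two atoms each: N10 and N7, N5 and N9, C6 and C11.

The drawing carries no energies, and two questions stay open. How high is the barrier at the level that located the saddle point, and what is the reaction energy there? What does each of the other levels give on the same structures?

The saddle point and the minima on both sides were optimised at B3LYP-D3(BJ)/def2-SVP. Every other level discussed here is a single point on those structures, with the atoms left where that optimisation put them. Here the level is B3LYP-D3(BJ)/def2-SVP in the gas phase, energies are told in electronic energy and a barrier is measured from the separated molecules, save where something else is named. For the addition of the alkyne to the ring, the calculation gives a barrier of 13.1 kcal/mol in electronic energy above the separated molecules at B3LYP-D3(BJ)/def2-SVP in the gas phase. For the whole step it yields a reaction energy that comes to -40.6 kcal/mol in electronic energy between the separate, relaxed molecules of the two sides at B3LYP-D3(BJ)/def2-SVP in the gas phase.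

Each further level is taken in three parts here: barrier, reaction energy and shift against the level of the geometry, and this discussion ranks none of them.

The first single point uses B3LYP-D3(BJ)/6-31G(d) and yields a barrier of 11.8 kcal/mol in electronic energy above the separated molecules at B3LYP-D3(BJ)/6-31G(d)//B3LYP-D3(BJ)/def2-SVP in the gas phase. For the step as a whole, the same level gives a reaction energy that comes to -43.0 kcal/mol in electronic energy between the separate, relaxed molecules of the two sides at B3LYP-D3(BJ)/6-31G(d)//B3LYP-D3(BJ)/def2-SVP in the gas phase. Going from B3LYP-D3(BJ)/def2-SVP to B3LYP-D3(BJ)/6-31G(d)//B3LYP-D3(BJ)/def2-SVP, in electronic energy in the gas phase, lowers the barrier, counted from the separated molecules, by 1.3 kcal/mol.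

The next pair of levels is PBE0-D3(BJ)/def2-SVP and PBE0-D3(BJ)/def2-TZVP. The first of these gives a barrier of 10.4 kcal/mol in electronic energy above the separated molecules at PBE0-D3(BJ)/def2-SVP//B3LYP-D3(BJ)/def2-SVP in the gas phase. Its figure for the step is a reaction energy that comes to -49.4 kcal/mol in electronic energy between the separate, relaxed molecules of the two sides at PBE0-D3(BJ)/def2-SVP//B3LYP-D3(BJ)/def2-SVP in the gas phase. Going from B3LYP-D3(BJ)/def2-SVP to PBE0-D3(BJ)/def2-SVP//B3LYP-D3(BJ)/def2-SVP, in electronic energy in the gas phase, lowers the barrier, counted from the separated molecules, by 2.7 kcal/mol. The second of the pair gives a barrier of 13.6 kcal/mol in electronic energy above the separated molecules at PBE0-D3(BJ)/def2-TZVP//B3LYP-D3(BJ)/def2-SVP in the gas phase. Beside it stands a reaction energy that comes to -44.7 kcal/mol in electronic energy between the separate, relaxed molecules of the two sides at PBE0-D3(BJ)/def2-TZVP//B3LYP-D3(BJ)/def2-SVP in the gas phase. Going from B3LYP-D3(BJ)/def2-SVP to PBE0-D3(BJ)/def2-TZVP//B3LYP-D3(BJ)/def2-SVP, in electronic energy in the gas phase, moves the barrier, counted from the separated molecules, by 0.5 kcal/mol: the two values count as about the same.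

The final pair is ωB97X-D/6-311+G(d,p) and ωB97X-D/def2-TZVP. On the same structures, the first of them gives a barrier of 18.9 kcal/mol in electronic energy above the separated molecules at ωB97X-D/6-311+G(d,p)//B3LYP-D3(BJ)/def2-SVP in the gas phase. The step itself comes out as a reaction energy that comes to -39.2 kcal/mol in electronic energy between the separate, relaxed molecules of the two sides at ωB97X-D/6-311+G(d,p)//B3LYP-D3(BJ)/def2-SVP in the gas phase. Going from B3LYP-D3(BJ)/def2-SVP to ωB97X-D/6-311+G(d,p)//B3LYP-D3(BJ)/def2-SVP, in electronic energy in the gas phase, raises the barrier, counted from the separated molecules, by 5.8 kcal/mol. The second of the pair gives a barrier of 20.6 kcal/mol in electronic energy above the separated molecules at ωB97X-D/def2-TZVP//B3LYP-D3(BJ)/def2-SVP in the gas phase. For the step, the calculation has a reaction energy that comes to -37.1 kcal/mol in electronic energy between the separate, relaxed molecules of the two sides at ωB97X-D/def2-TZVP//B3LYP-D3(BJ)/def2-SVP in the gas phase. Going from B3LYP-D3(BJ)/def2-SVP to ωB97X-D/def2-TZVP//B3LYP-D3(BJ)/def2-SVP, in electronic energy in the gas phase, raises the barrier, counted from the separated molecules, by 7.5 kcal/mol.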